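The forecaster thought first of a migration of the nitroso group coupled to a ring closure. The drawn structures show what that involves. In the reactant `C/[C:8](N)=[C:6](/N)[NH:1][N:9]=O` the nitroso nitrogen N9 is bonded to N1, and N1 is bonded to the alkene carbon C6. The other alkene carbon, C8, carries a methyl group, and each alkene carbon carries an amino group. In the product `C[C:8]1(N)[C:6](N)([N:9]=O)[NH:1]1` the nitroso group stands on C6, and N1, C6 and C8 make up a three-membered ring. Along the way N1-N9 breaks, C6-N9 forms and N1-C8 forms, while C6-C8 drops to a single bond.

The forecaster reasoned that the two amino groups would let the alkene push electron density toward the departing nitroso nitrogen, so that N1-N9 could loosen with partly ionic character. It reasoned further that the nitroso group would have to bridge N1 and C6 while the ring closes, an arrangement the forecaster judged geometrically demanding. The small ring of the product, densely set with heteroatoms, was thought to be less stable than the open reactant. The forecaster concluded that the barrier should be high. The forecaster inferred that the transition state would look like the product. N1-N9 was expected to be stretched well beyond its resting length, and N1-C8 was expected to be still long but clearly forming.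

The optimised saddle point is taken up bond by bond, beginning with the bond that is given up. At the saddle point the reacting atoms N1, C6, C8 and N9 form a ring of four atoms. The starting value is N1-N9 at 1.34 Å at the reactant end of the path. At the saddle point the calculation finds N1-N9 at 2.22 Å at the transition state. On this distance, the forecast of 1.85 Å for N1-N9 is 0.37 Å shorter than the calculated value. The ring-closing contact is the next distance to ask about, and the optimised structure has N1-C8 at 2.40 Å. The forecast of 1.95 Å for N1-C8 is 0.45 Å shorter than the calculated value. The value that this contact reaches in the closed ring is N1-C8 at 1.47 Å at the product end of the path. The third changing bond, the one that carries the nitroso group to carbon, is set against the ring-closing contact: C6-N9 at the transition state, 1.58 Å, is shorter than N1-C8, 2.40 Å.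

How far has each bond come at this point? A convention is needed for that question: by bond order is meant the Wiberg bond order in the IAO basis, by charge the IAO charge, at B3LYP-D3(BJ)/def2-SVP. By that count N1-N9 has made 76% of its change in bond order at the transition state, and C6-N9 has made 76% of its change in bond order. For the ring closure, N1-C8 has made 16% of its change in bond order. The former double bond shows a bond order of 0.99 for C6-C8. Over the whole set, the three forming and breaking bonds have made 56% of their change in bond order on average, and the computed structure has a synchronicity of 0.64 at the transition state. Regarding the place of the saddle point along the path, the blind forecast that the transition state would be late does not hold: the saddle point is central.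

The nitrogen that is left by the nitroso group can be followed by its charge as well. The reactant has a charge of -0.20 e on N1 at the reactant end of the path, and the saddle point has a charge of -0.65 e on N1 at the transition state.

What remains is the height of the climb. For the energies, the level is M06-2X/def2-TZVP//B3LYP-D3(BJ)/def2-SVP in the gas phase and the energies are given in electronic energy, unless something else is named; a barrier is counted from the minimum at the reactant end of the path. The two minima are separated by a reaction energy in electronic energy between the minima at the two ends of the path at M06-2X/def2-TZVP//B3LYP-D3(BJ)/def2-SVP in the gas phase that comes to 13.0 kcal/mol. For the saddle point the computation yields a barrier of 49.6 kcal/mol in electronic energy above the minimum at the reactant end of the path at M06-2X/def2-TZVP//B3LYP-D3(BJ)/def2-SVP in the gas phase. Against that number, the blind forecast of 48.0 kcal/mol for the barrier in electronic energy above the minimum at the reactant end of the path at M06-2X/def2-TZVP//B3LYP-D3(BJ)/def2-SVP in the gas phase lies 1.6 kcal/mol under the calculated value and counts as a hit.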